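What could the forecaster see, and what not? It saw the reactant `C=[C:5]([O:3]N)[CH:8](N)[O:4]C` and the product `C=[C:5]([O:4]C)[CH:8](N)[O:3]N`, the four bonds that change, the method and the medium. It saw no energy, no length and no bond order from the calculation.

The drawn structures say this much. C5 is the substituted carbon of a terminal double bond and carries the aminooxy oxygen O3. Its neighbour C8 carries an amino group, a hydrogen and the methoxy oxygen O4. In the product the two oxygens have changed places. C8-O3 forms and C5-O4 forms, while C8-O4 breaks and C5-O3 breaks. The reacting atoms C5, O3, C8 and O4 make up a ring of four atoms at the transition state.

The forecaster reasoned that two oxygen groups swapping places across one carbon-carbon bond in a single event should be costly. It argued that each bridging oxygen would have to bind two carbons at once through its lone pairs. The forecaster thought that the amino group on C8 could feed electron density toward C8 as the methoxy group leaves, and that this should soften the cost somewhat. The forecaster judged that reactant and product are of the same type, so it expected the energies of the two ends to be almost balanced. The forecaster concluded that the transition state should then lie midway. At C5 it expected two long partial bonds of almost equal length, and it guessed the breaking one to be slightly the shorter.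

What has to be known first is the geometry at C5. For the breaking bond, the optimised structures have C5-O3 at 1.38 Å at the reactant end of the path and C5-O3 at 2.02 Å at the transition state. On that distance, the forecast of 1.95 Å for C5-O3 is 0.07 Å shorter than the calculated value and counts as a hit. And the new bond at the same carbon? The saddle point shows C5-O4 at 1.89 Å, and the path ends with C5-O4 at 1.35 Å at the product end of the path. The blind forecast of 1.98 Å for C5-O4 at the transition state is 0.09 Å longer than the calculated value and counts as a hit. But the guess that the breaking bond would be the shorter of the two does not hold: C5-O3 is the longer.

Lengths alone do not say how far each bond has come, and for that a scale is needed: the charges are IAO charges and the bond orders are of Wiberg's kind, in the IAO basis, at B3LYP-D3(BJ)/def2-SVP. On that scale C5-O3 stands at 70% of its change in bond order at the transition state, and C5-O4 stands at 35% of its change in bond order. At the other carbon, C8-O4 stands at 74% of its change in bond order, and C8-O3 stands at 13% of its change in bond order. Over the whole set, on average the four forming and breaking bonds stand at 48% of their change in bond order. Where on the path does that put the saddle point? The blind forecast that the transition state would be central holds: this is a central transition state.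

How high is the climb? A convention comes before the answer: unless something else is named, an energy here is an electronic energy at M06-2X/def2-TZVP on geometries from B3LYP-D3(BJ)/def2-SVP in the gas phase, and a barrier is counted from the minimum at the reactant end of the path. The calculation finds a 96.0 kcal/mol barrier in electronic energy above the minimum at the reactant end of the path at M06-2X/def2-TZVP//B3LYP-D3(BJ)/def2-SVP in the gas phase. Set against this value, the blind forecast of 44.0 kcal/mol for the barrier in electronic energy above the minimum at the reactant end of the path at M06-2X/def2-TZVP//B3LYP-D3(BJ)/def2-SVP in the gas phase lies 52.0 kcal/mol under the calculated value.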